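Start with what you can read off the drawing, the groups on and next to the reacting atoms: `NC(=O)[CH:6]=[CH2:8].FC(F)(F)[C:3](=[O:5])[O:10][OH:4]>>NC(=O)[C@H:6]1[CH2:8][O:4]1.FC(F)(F)[C:3]([OH:5])=[O:10]`. As drawn, from left to right, this step is an epoxidation of an alkene by a peracid (the Prilezhaev reaction).

What is the molecule on the left? It is acrylamide, a two-carbon alkene unit with a primary amide group on one end. C6 carries that amide group through its carbonyl carbon, along with one hydrogen, and C8 is a methylene end with two hydrogens. And its partner? It is trifluoroperacetic acid. Its carbonyl carbon C3 bears a trifluoromethyl group, the carbonyl oxygen O5 and the oxygen O10, and O10 is joined to O4, which carries the hydrogen H4. The chain of atoms to watch runs O5, C3, O10, O4, H4.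

Which bonds have to change? Look at O4: on the left of the arrow it is bonded to O10 and H4, and on the right it is bonded to C6 and C8. So O4-O10 breaks, O4-H4 breaks, and C8-O4 and C6-O4 form. Where does H4 go? It stays on the acid side, where a new bond H4-O5 forms. What happens at C3? C3-O5 drops to a single bond and O10-C3 rises to a double bond, so the two oxygens on C3 swap roles. On the alkene side, C8-C6 drops to a single bond.

What is new in the products? On the left stands a three-membered ring of C6, C8 and O4, with the amide group on C6, now a stereocentre as drawn. On the right stands trifluoroacetic acid, with its hydroxyl group at O5 and its carbonyl oxygen at O10.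

Electronic energies in the gas phase, barriers from the separated molecules; both levels on geometries from B3LYP-D3(BJ)/def2-SVP. 9.1 kcal/mol at B3LYP-D3(BJ)/def2-SVP, 10.4 kcal/mol at B3LYP-D3(BJ)/def2-TZVP: this step's barrier moves by +1.3 kcal/mol between the two. That move has a median of +1.9 kcal/mol in its class (176 steps computed alike) and runs from +0.8 kcal/mol to +3.0 kcal/mol in eight of ten: this step lies inside that span. Add the class's median to a barrier at B3LYP-D3(BJ)/def2-SVP: in eight of ten or more of these steps the sum lay within 1.1 kcal/mol of the barrier at B3LYP-D3(BJ)/def2-TZVP; on a next step of the class allow for as much. This step's own sum, 11.0 kcal/mol, misses its barrier at B3LYP-D3(BJ)/def2-TZVP by 0.6 kcal/mol: within the allowance; with nothing added the two barriers lie 1.3 kcal/mol apart; this step is itself among the 176 steps counted.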